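The bonds to be made and broken are read from the labelled equation `CC(C)/[CH:1]=[N+:3](\C)[CH2-:9].Cl[C:2]#[CH:8]>>CC(C)[C@H:1]1[N:3](C)[CH2:9][CH:8]=[C:2]1Cl`. As drawn, from left to right, this step is a 1,3-dipolar cycloaddition of an azomethine ylide to an alkyne. Two bonds form, C1-C2 and C9-C8, and each joins a carbon end of the ylide to an alkyne carbon. No bond is lost outright: C1-N3 drops to a single bond, and C2-C8, a triple bond on the left, is a double bond on the right. The ylide is a chain of three atoms, C1, N3 and C9. C1 carries one hydrogen and an isopropyl group and is double-bonded to N3, which bears a methyl group and the positive formal charge. C9 is a methylene end with the negative formal charge. The other reactant is chloroacetylene, in which C2 carries the chlorine and C8 carries the hydrogen. The product is a neutral dihydropyrrole, a ring of five atoms in which N3 is an amine nitrogen bonded to C1, C9 and its methyl group. C1 is a stereocentre there, and the drawing gives it one configuration. C2 is an alkene carbon bearing chlorine and bonded to C1, while C8 is an alkene carbon bearing hydrogen and bonded to the ring methylene C9. All energies are electronic energies in the gas phase; a reaction energy is the difference between the separate, relaxed molecules of the two sides; the geometries come from B3LYP-D3(BJ)/def2-SVP and stay the same at both levels. The reaction energy of this step is -95.1 kcal/mol at M06-2X/def2-TZVP, -100.4 kcal/mol at ωB97M-V/def2-TZVP: the reaction energy shifts by -5.3 kcal/mol. Among the 482 steps counted for this class, the shift has a median of -5.5 kcal/mol, eight of ten from -6.7 kcal/mol to -4.3 kcal/mol; this step, one of those counted, lies inside that span. For a further step of this class, take 5.5 kcal/mol off its reaction energy at M06-2X/def2-TZVP to estimate the one at ωB97M-V/def2-TZVP, allowing 1.2 kcal/mol, that span's farthest reach from its median; it is the shift's spread that the margin measures: how near either level comes to the true value is another matter. On this step: -95.1 kcal/mol less 5.5 kcal/mol gives -100.6 kcal/mol; the calculation at ωB97M-V/def2-TZVP has -100.4 kcal/mol; the difference, 0.2 kcal/mol, is inside the margin.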